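`C[C:2](=[O:5])/[C:8](C)=[C:3](\C)N`

Four bonds have to be made or broken, C3-O5, C8-C3, C2-C8 and C2-O5, in `C[C:2](=[O:5])/[C:8](C)=[C:3](\C)N>>C[C:2]1=[C:8](C)[C@@:3](C)(N)[O:5]1`.

A carbon-oxygen bond forms, a carbon-carbon single bond becomes a double bond, a carbon-carbon double bond becomes a single bond and a carbon-oxygen double bond becomes a single bond: this pattern the step shares with the other members of its class, steps that start from one molecule, all from a public data set, all recomputed alike. Membership goes by the changing bonds and by which of them share an atom, not by what else the molecule bears; the largest member has 9 non-hydrogen atoms.

What is the starting molecule? It is an open chain, a ketone whose carbonyl carbon C2 is joined by a single bond to C8, while C8 carries a double bond to C3.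

What sits at the reacting atoms? C2 bears a methyl group and the carbonyl oxygen O5. C8 bears a methyl group. C3 bears a methyl group and an amino group. As drawn, C2 and the methyl group on C3 stand on the same side of the C8-C3 double bond, and the amino group shares its side with the methyl group on C8.

Which bonds change, and how? The new bond C3-O5 forms between the oxygen and the far end of the double bond. C2-O5 drops to a single bond, C8-C3 drops to a single bond, and C2-C8 rises to a double bond.

What is new in the product? It has a ring of four atoms, closed through O5, with its double bond between C2 and C8. O5 now links C2 and C3, and C3 is now a stereocentre bearing O5, C8, the methyl group and the amino group, drawn as one configuration.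

On geometries from B3LYP-D3(BJ)/def2-SVP throughout: electronic energies in the gas phase, with barriers from the minimum at the reactant end of the path.

33.7 kcal/mol at B3LYP/def2-SVP, 34.1 kcal/mol at B3LYP-D3(BJ)/def2-SVP: this step's barrier moves by +0.4 kcal/mol between the two. That move has a median of +0.3 kcal/mol in its class (123 steps computed alike) and runs from -0.2 kcal/mol to +0.7 kcal/mol in eight of ten: this step lies inside that span. A small median move, +0.3 kcal/mol: the allowance is what to mind; take the barrier at B3LYP/def2-SVP of a next step computed alike and add the median of its class; the barrier at B3LYP-D3(BJ)/def2-SVP should lie within 0.5 kcal/mol of that: eight of ten or more of the counted steps lay inside. With nothing added this step's barriers at B3LYP/def2-SVP and at B3LYP-D3(BJ)/def2-SVP lie 0.4 kcal/mol apart; the sum with the median, 34.0 kcal/mol, is 0.1 kcal/mol off, within the allowance. This step is itself among the 123 steps counted.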